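`[H]/N=[CH:3]/[N:9](C)/[C:2](N)=[N:4]/[H]`

The question is which bonds change in this step, how high its barrier is, and where that barrier stands among steps of its kind. A methyl group and two carbons, C3 and C2, sit on N9 in the reaction `[H]/N=[CH:3]/[N:9](C)/[C:2](N)=[N:4]/[H]>>[H]/N=[CH:3]/[NH:4]/[C:2](N)=[N:9]/C`. The bonds that change in this step: a carbon-nitrogen bond forms, a carbon-nitrogen bond breaks, a carbon-nitrogen single bond becomes a double bond and a carbon-nitrogen double bond becomes a single bond; the members of its class, steps that start from one molecule, drawn from two public data sets and recomputed here, share this pattern. In the steps of one class the same bonds change and the same ones share an atom; the members have at most 9 non-hydrogen atoms. The reactant is an open chain, neutral as drawn, in which N9 links the two carbons. C3 bears one hydrogen and a double bond to an imine nitrogen, and that nitrogen bears one hydrogen of its own. C2 is a guanidine carbon: it bears an amino group, the bond to N9 and a double bond to N4. N4 carries a single hydrogen and is joined to C3 only through C2 and N9. Two bonds at C3 change: C3-N4 forms and N9-C3 breaks, and C3 shifts from N9 to N4 across the chain. In the same step N9-C2 rises to a double bond and C2-N4 drops to a single bond. At the saddle point the reacting atoms C3, N4, C2 and N9 form a ring of four atoms. In the product, an open-chain isomer of the reactant, N4 links C3 and C2 and keeps its hydrogen, while N9 bears the methyl group and the new double bond to C2. On geometries from B3LYP-D3(BJ)/def2-SVP throughout: electronic energies in the gas phase, with barriers from the minimum at the reactant end of the path. This step's barrier reads 51.8 kcal/mol at B3LYP/def2-SVP and 52.6 kcal/mol at B3LYP-D3(BJ)/def2-SVP, a move by +0.8 kcal/mol. Of its class 83 steps are computed alike: for them that move has a median of 0.0 kcal/mol, and eight of ten lie between -0.8 kcal/mol and +0.7 kcal/mol: this step lies over the upper end of that span. The class's median move is small, 0.0 kcal/mol, so it is the allowance that counts; for a next step of this class computed alike, add the class's median to its barrier at B3LYP/def2-SVP and allow 0.8 kcal/mol either way for the barrier at B3LYP-D3(BJ)/def2-SVP: in the class itself that held for eight of ten or more of the steps. This step's own barriers, 51.8 kcal/mol at B3LYP/def2-SVP and 52.6 kcal/mol at B3LYP-D3(BJ)/def2-SVP, differ by 0.8 kcal/mol; once the median is added the distance is 0.8 kcal/mol (the sum: 51.8 kcal/mol): within the allowance; the allowance is the greater distance from the median to an end of the span, so a step past the end nearer the median may still lie within it. This step is itself among the 83 steps counted.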